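`C[C:1]1(C)[S:6][CH:2]=[CH:4][CH:9]=[C:5]1c1c(F)c(F)c(F)c(F)c1F`

Note to self on what "the barrier" means for this one saddle point. C1 carries two methyl groups and is bonded to S6. Its other ring neighbour, C5, carries a pentafluorophenyl ring. C2, C4 and C9 each bear one hydrogen. The ring of the reactant has six atoms. The step as drawn is `C[C:1]1(C)[S:6][CH:2]=[CH:4][CH:9]=[C:5]1c1c(F)c(F)c(F)c(F)c1F>>C[C:1](C)=[C:5](c1c(F)c(F)c(F)c(F)c1F)/[CH:9]=[CH:4]\[CH:2]=[S:6]`. As drawn, from left to right, this step is a six-electron ring opening of a 2H-thiopyran, in which the bond from sulfur to the saturated ring carbon breaks, to an open-chain thiocarbonyl compound with a cis middle double bond.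

Reading the two drawings bond by bond: S6-C1 breaks. S6-C2 rises to a double bond, and so do C1-C5 and C9-C4. C5-C9 drops to a single bond, and so does C4-C2.

Now the questions for these notes. How high is the saddle point above the ring? Which number do I quote when the kind of energy changes? How far does the height move on the same geometries when the level changes? And where does the step end up?

The convention comes before any number: energies are given in electronic energy at ωB97M-V/def2-TZVP//B3LYP-D3(BJ)/def2-SVP in the gas phase, unless something else is named, and a barrier is counted from the reactant at its lowest located minimum. In that bare form, the ring opening has a 30.2 kcal/mol barrier in electronic energy above the reactant at its lowest located minimum at ωB97M-V/def2-TZVP//B3LYP-D3(BJ)/def2-SVP in the gas phase.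

Now I walk through the kinds of energy, one at a time. With vibrational zero-point terms in, the same saddle point has a 28.7 kcal/mol barrier in electronic energy with zero-point energy above the reactant at its lowest located minimum at ωB97M-V/def2-TZVP//B3LYP-D3(BJ)/def2-SVP in the gas phase. The enthalpy of activation is the enthalpy of the saddle point minus the enthalpy of the reactant, with zero-point and thermal vibrational terms counted in on both. For this step the calculation arrives at a 28.8 kcal/mol barrier in enthalpy above the reactant at its lowest located minimum at ωB97M-V/def2-TZVP//B3LYP-D3(BJ)/def2-SVP in the gas phase. Free energy comes next, and the step has a 28.7 kcal/mol barrier in free energy (harmonic, 1 atm) above the reactant at its lowest located minimum at ωB97M-V/def2-TZVP//B3LYP-D3(BJ)/def2-SVP in the gas phase. Treating the low modes differently, the step has a 28.6 kcal/mol barrier in free energy (low modes after Grimme, 1 atm) above the reactant at its lowest located minimum at ωB97M-V/def2-TZVP//B3LYP-D3(BJ)/def2-SVP in the gas phase. The standard state is the remaining switch, and with harmonic modes the step has a 28.7 kcal/mol barrier in free energy (harmonic, 1 M) above the reactant at its lowest located minimum at ωB97M-V/def2-TZVP//B3LYP-D3(BJ)/def2-SVP in the gas phase. With the Grimme treatment, the same switch leaves a 28.6 kcal/mol barrier in free energy (low modes after Grimme, 1 M) above the reactant at its lowest located minimum at ωB97M-V/def2-TZVP//B3LYP-D3(BJ)/def2-SVP in the gas phase.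

Next I hold the geometries and swap the method. Keeping the structures of the saddle point and of the minima on both sides as B3LYP-D3(BJ)/def2-SVP gave them, the barrier in electronic energy above the reactant at its lowest located minimum in the gas phase is 22.2 kcal/mol at B3LYP-D3(BJ)/def2-SVP, 28.1 kcal/mol at M06-2X/6-31G(d), 28.7 kcal/mol at M06-2X/def2-TZVP, 29.1 kcal/mol at ωB97X-D/def2-TZVP and 30.2 kcal/mol at ωB97M-V/def2-TZVP. Set against the geometry's own method, going from B3LYP-D3(BJ)/def2-SVP to M06-2X/6-31G(d)//B3LYP-D3(BJ)/def2-SVP, in electronic energy in the gas phase, raises the barrier, counted from the reactant at its lowest located minimum, by 5.9 kcal/mol. Likewise, going from B3LYP-D3(BJ)/def2-SVP to M06-2X/def2-TZVP//B3LYP-D3(BJ)/def2-SVP, in electronic energy in the gas phase, raises the barrier, counted from the reactant at its lowest located minimum, by 6.5 kcal/mol. And going from B3LYP-D3(BJ)/def2-SVP to ωB97X-D/def2-TZVP//B3LYP-D3(BJ)/def2-SVP, in electronic energy in the gas phase, raises the barrier, counted from the reactant at its lowest located minimum, by 6.9 kcal/mol.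

The solvent models come at the end of this walk, each on its own. To start, going from the gas phase to a conductor-like polarizable continuum model of acetonitrile at B3LYP-D3(BJ)/def2-SVP, in electronic energy, moves the barrier, counted from the reactant at its lowest located minimum, by 0.3 kcal/mol, which counts as about the same. Next, going from the gas phase to the SMD (solvation model based on density) continuum model of acetonitrile at B3LYP-D3(BJ)/def2-SVP, in electronic energy, moves the barrier, counted from the reactant at its lowest located minimum, by 0.5 kcal/mol, which counts as about the same. Then, going from the gas phase to a conductor-like polarizable continuum model of toluene at B3LYP-D3(BJ)/def2-SVP, in electronic energy, moves the barrier, counted from the reactant at its lowest located minimum, by 0.1 kcal/mol, which counts as about the same. Finally, going from the gas phase to the SMD (solvation model based on density) continuum model of toluene at B3LYP-D3(BJ)/def2-SVP, in electronic energy, moves the barrier, counted from the reactant at its lowest located minimum, by 0.5 kcal/mol, which counts as about the same.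

That leaves the open-chain end of the path. The step has a reaction energy in electronic energy between the minima at the two ends of the path at B3LYP-D3(BJ)/def2-SVP in the gas phase that comes to 18.9 kcal/mol. The ring opening shows a reaction energy in electronic energy between the minima at the two ends of the path at ωB97M-V/def2-TZVP//B3LYP-D3(BJ)/def2-SVP in the gas phase that comes to 23.5 kcal/mol.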